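On the drawn structures of `C/C=C/[C@H]1c2cc(O)c(O)cc2CCN1C[CH:3]=[CH2:9].Fc1ccc([C:5]#[N+:8][O-:1])cc1>>C/C=C/[C@H]1c2cc(O)c(O)cc2CCN1C[C@H:3]1[CH2:9][C:5](c2ccc(F)cc2)=[N:8][O:1]1`, the first thing to read is what sits on the reacting atoms. In the substrate, C9 is a terminal methylene end, double-bonded to C3. C3 bears one hydrogen and a methylene group that links it to the ring nitrogen. In the fluorophenyl nitrile oxide, C5 carries the fluorophenyl ring and is triply bonded to N8, and N8 carries O1. N8 has the formal positive charge and O1 the formal negative one.

Which bonds change? C9-C5 forms and C3-O1 forms, C9-C3 drops to a single bond, and C5-N8 drops to a double bond. In the product the new ring has five members. This is a cycloaddition of a nitrile oxide to a terminal alkene.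

What might one foresee from this? The forecaster had the structures, the changing bonds, the method and what was asked, and no number. The forecaster reasoned that the alkene was unactivated, with only an aminomethyl substituent. It expected the barrier to be mostly the cost of bending the linear dipole and distorting the alkene. It thought that the catechol hydroxyl groups and the aromatic ring would attract the dipole. It reasoned that part of this attraction would be lost at the transition state and that the barrier would go up.

The forecaster expected C9-C5 to be the shorter forming bond at the saddle point. It reasoned that C9 would offer better overlap and little hindrance. It expected C3-O1 to be noticeably longer, with C3 substituted and the oxygen end bonding later. A neural network potential named OrbMol v2 gave the energies and coordinates. The potential stands in for ωB97M-V with def2-TZVPD. A small network taught on similar steps at the potential's target DFT level corrected geometries and energies alike.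

What does the transition state look like? The optimised saddle point shows lengths of 2.17 Å for C9-C5 and 2.32 Å for C3-O1. As to the new carbon-carbon contact, the forecast of 2.22 Å for C9-C5 proved 0.05 Å too long. The forecast of 2.42 Å for C3-O1 came out 0.10 Å too long.

How far have the bonds changed there? The charges and the Wiberg bond orders were computed with GFN2-xTB. The new contacts show a C9-C5 bond order of 0.27 at the saddle point and a C3-O1 bond order of 0.18. The bonds of the partners complete the picture with a C9-C3 bond order of 1.69, a C5-N8 bond order of 2.04 and an N8-O1 bond order of 1.38.

Which partner gives up electrons? The substrate has given up electron density at the saddle point, and the fluorophenyl nitrile oxide has taken up electron density at the transition state.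

How high is the climb? Energies are gas-phase electronic energy, counted from the complex of the two partners. For this step the calculation arrives at an activation barrier of 20.4 kcal/mol. The blind guess of 14.0 kcal/mol for the barrier came out 6.4 kcal/mol too low. The start is one located arrangement of the partners, in one conformer, which need not be the lowest.

And the product side? The new ring has C9-C5 at 1.50 Å at the path's product end and a C3-O1 distance of 1.45 Å at the product end. The step closes with a -41.4 kcal/mol reaction energy between the minima at either end.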